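Bonds to make and break, read off the labels in `CO[B:4](OC)[CH2:9][CH:1]=[CH2:8].FC(F)C[CH:2]=[O:7]>>CO[B:4](OC)[O:7][C@@H:2](CC(F)F)[CH2:8][CH:1]=[CH2:9]`: C8-C2 and B4-O7 form, C9-B4 breaks. As drawn, from left to right, this step is an allylboration of an aldehyde. On the left, the boron compound `[CH2:8]=[CH:1][CH2:9][B:4](OC)OC` has B4 carrying two methoxy groups and an allyl chain, bound through its methylene carbon C9; C1 is the middle carbon of that chain, and C8 is the methylene end of its double bond. The partner `[O:7]=[CH:2]CC(F)F` is an aldehyde: C2 carries O7 by a double bond, one hydrogen, and a methylene group joined to a carbon bearing two fluorines and a hydrogen. On the right stands one molecule, `[CH2:9]=[CH:1][CH2:8][C@H:2](CC(F)F)[O:7][B:4](OC)OC`, with B4 bound to three oxygens: two methoxy oxygens and O7. O7 links B4 to C2. C2 is now a saturated carbon carrying O7, one hydrogen, the difluoroethyl chain of the aldehyde and C8, and it is drawn as a stereocentre with one configuration. C8 is now a methylene group between C2 and C1. C1-C9 rises to a double bond, which makes C9 the methylene end of the product's alkene. C8-C1 drops to a single bond, and O7-C2 drops to a single bond. The allyl chain held boron through C9 and holds C2 through C8, its other end.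

Reaction energies are differences between the separate, relaxed molecules of the two sides; one set of geometries, optimised at B3LYP-D3(BJ)/def2-SVP, serves both levels; the energies are electronic, in the gas phase. The reaction energy of this step is -49.0 kcal/mol at B3LYP-D3(BJ)/def2-SVP, -42.3 kcal/mol at B3LYP-D3(BJ)/def2-TZVP: the reaction energy shifts by +6.7 kcal/mol. Within the class, over 98 counted steps, the shift has a median of +6.1 kcal/mol, eight of ten from +5.1 kcal/mol to +6.9 kcal/mol; this step, one of those counted, lies inside that span. On a further step of the class, the class's rule gives its reaction energy at B3LYP-D3(BJ)/def2-TZVP as the one at B3LYP-D3(BJ)/def2-SVP plus 6.1 kcal/mol, allowing 1.0 kcal/mol, that span's farthest reach from its median; the margin tells how well the one level can stand in for the other in this class, not how accurate either is. For this step the rule yields -49.0 kcal/mol plus 6.1 kcal/mol, that is -42.9 kcal/mol, where B3LYP-D3(BJ)/def2-TZVP gives -42.3 kcal/mol; 0.6 kcal/mol apart, inside the margin.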